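Let me begin with the drawing: `C[C:5](=[CH:7][CH-:6][N+:2](c1cc(F)cc(F)c1)=[CH2:4])[CH3:1]>>C[C:5](/[CH:7]=[CH:6]\[N:2](c1cc(F)cc(F)c1)[CH3:4])=[CH2:1]`. H1-C4 has to form and H1-C1 has to break. Those are the two bonds made and broken. The step drawn here, read from left to right, is a [1,6] shift of hydrogen from a methyl group, cis to the dipole on the far carbon of the vinyl group, to the methylene end of a vinyl azomethine ylide, giving an N-methyl-1-aminodiene.

Now I read the neighbours. C1 is a methyl carbon bonded to C5, and it holds H1. C5 carries a second methyl group and is double-bonded to C7. C7 is joined to C6, which bears the formal negative charge. C6 is bonded to N2, which bears the formal positive charge. N2 also holds a phenyl ring with two fluorines and is double-bonded to C4, the methylene end.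

The product settles what else must change in the drawing. C1-C5 rises to a double bond. C5-C7 drops to a single bond. C7-C6 rises to a double bond. N2-C4 drops to a single bond. The formal charges are gone.

So I have questions. How long are the two bonds to H1 at the saddle point? How far has each come? Does the chain keep pace? Where does the saddle point lie between the two ends? How high is it, and where does the step end?

I take the ends of the path as my yardstick: the calculation has H1-C1 at 1.12 Å at the reactant end of the path and H1-C4 at 1.10 Å at the product end of the path. The optimised saddle point has a single imaginary frequency of 725i cm-1. Its geometry shows lengths of 1.57 Å for H1-C4 and 1.25 Å for H1-C1 at the transition state.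

Now progress, in bond orders. The charges are IAO charges and the bond orders are of Wiberg's kind, in the IAO basis, at B3LYP-D3(BJ)/def2-SVP. I read H1-C4 with a bond order of 0.31 at the transition state and H1-C1 with a bond order of 0.62. H1-C4 has covered 28% of the way to its product bond order, and H1-C1 has covered 30% of the way to its product bond order. At the transition state, H1-C1 and H1-C4 are about equally far along. The two forming and breaking bonds have made 29% of their change in bond order on average at the transition state.

Next, the chain between the two ends. I find C1-C5 with a bond order of 1.24 and C5-C7 with a bond order of 1.46. I also find C7-C6 with a bond order of 1.40 and N2-C4 with a bond order of 1.21.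

What charge does the travelling hydrogen carry? The calculation has H1 with a charge of 0.13 e at the reactant end of the path and H1 with a charge of 0.14 e at the transition state. And the carbon it arrives at? I note C4 with a charge of -0.35 e at the reactant end of the path and C4 with a charge of -0.32 e at the transition state.

Where does this place the saddle point? The saddle point is early. Is there a stop on the way? The path runs in one stage.

I commit to the energies now. Unless something else is named, an energy here is an electronic energy at ωB97M-V/def2-TZVP on geometries from B3LYP-D3(BJ)/def2-SVP in the gas phase and a barrier is counted from the minimum at the reactant end of the path. The calculation gives a barrier that comes to 5.1 kcal/mol above the minimum at the reactant end of the path, in electronic energy at ωB97M-V/def2-TZVP//B3LYP-D3(BJ)/def2-SVP in the gas phase. The step closes with a reaction energy that comes to -32.9 kcal/mol between the minima at the two ends of the path, in electronic energy at ωB97M-V/def2-TZVP//B3LYP-D3(BJ)/def2-SVP in the gas phase.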